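The cyclobutyl member: `[N-:2]=[N+:3]=[O:1].C/[CH:9]=[CH:7]\C1CCC1>>C[C@@H:9]1[N:2]=[N:3][O:1][C@@H:7]1C1CCC1`. The cyanomethyl member: `[N-:2]=[N+:3]=[O:1].C/[CH:9]=[CH:7]\CC#N>>C[C@@H:9]1[N:2]=[N:3][O:1][C@@H:7]1CC#N`.

The two reactions drawn here belong to one class: read from left to right, each is a 1,3-dipolar cycloaddition of nitrous oxide to an alkene.

Same in both: nitrous oxide, the three-atom chain with O1 at one end, N3 in the middle and N2 at the other end, meets a cis alkene whose double bond runs between C7 and C9. C9 carries a methyl group in each. For the cyclobutyl member and the cyanomethyl member alike, two new bonds form: O1-C7 and N2-C9. O1-N3 drops to a single bond, C7-C9 drops to a single bond, and nothing breaks as drawn. The one group that changes sits on C7, right on an atom that takes a new bond, and next to C9. In the cyclobutyl member it is a saturated four-membered carbon ring, joined to C7 through one of its ring carbons. In the cyanomethyl member it is a methylene carbon on C7 that bears a cyano group. Each product is a five-membered ring running O1, N3, N2, C9, C7, with its double bond between N2 and N3 and with stereocentres drawn at C7 and C9.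

Every barrier below is an electronic energy at B3LYP-D3(BJ)/def2-SVP; both members' barriers are counted from the separated molecules; at 1.0 kcal/mol or less a gap counts as too close to call; one set of geometries, from the gas phase, serves both media.

The cyclobutyl member's barrier stands at 21.9 kcal/mol and the cyanomethyl member's at 23.3 kcal/mol in the gas phase; the gap is 1.4 kcal/mol, and the lower barrier is the cyclobutyl member's.

In a conductor-like polarizable continuum model of acetonitrile one finds a barrier of 21.7 kcal/mol for the cyclobutyl member and of 23.9 kcal/mol for the cyanomethyl member, a gap of 2.2 kcal/mol with the cyclobutyl member as the lower.

From the gas phase to the conductor-like model of acetonitrile the cyclobutyl member's barrier moves by -0.2 kcal/mol and the cyanomethyl member's by +0.6 kcal/mol; the gap, the cyanomethyl member's barrier less the cyclobutyl member's, goes from +1.4 kcal/mol to +2.2 kcal/mol: a move of 0.8 kcal/mol.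

Across 214 counted pairs of 201 reactions in this class, by size, the median move is 0.4 kcal/mol for a barrier and 0.5 kcal/mol for a gap, and eight gaps of ten move by 1.0 kcal/mol or less; the order that is called in the gas phase, in 120 pairs, stands in the conductor-like model of acetonitrile in 108, is turned round in none and is too close to call in 12; this pair is among those counted.

As for a further pair of this class, what the gap is in the gas phase serves as the estimate in the conductor-like model of acetonitrile, and eight of ten stay within 1.0 kcal/mol of that; a barrier's own median move, 0.4 kcal/mol, does not exceed a gap's 0.5 kcal/mol; how true the continuum model is lies outside these numbers.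

For this pair the gap's move is 0.8 kcal/mol: within the 1.0 kcal/mol that covers eight cases of ten; the order of the two holds, with the cyclobutyl member the lower in the gas phase as in the conductor-like model of acetonitrile.

How often such an estimate holds was counted on some computed cases of the class; for further cases it may hold less often.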